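What does a reader who has only the structures think of first on seeing `C(C[C@H]1[C@@H](C(C(F)(F)F)=NN1c1ccc(OC2CCN(CC2)[c:7]2[cH:3][c:8](ccc2F)C(C)C)cc1)C)(=O)O.[CH3:5]>>N1=C([C@H]([C@H](CC(=O)O)N1c1ccc(cc1)OC1CCN(CC1)[C:7]1[C@@H:3]([CH3:5])[C:8](C(C)C)C=CC=1F)C)C(F)(F)F`? The forecaster thought of the methyl radical attacking C3 and of the ring losing its aromatic character. The change drawn is an addition of a small carbon radical to a ring carbon of a six-membered aromatic ring.

In the drawing, C3 carries a hydrogen and lies between C7, which bears the piperidine nitrogen, and C8, which bears the isopropyl group. Between the two sides C3-C5 forms, and C8-C3 and C7-C3 each drop to a single bond. Two things have to be known: the height of the barrier and the length of C3-C5 in the transition state.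

On the barrier, the forecaster expected the lost aromatic character to be only partly repaid by the new bond. The forecaster reasoned that the unpaired electron should spread over C8, C7 and the ring carbon para to C3. The forecaster expected the nitrogen and the isopropyl group to offer some stabilisation at those sites. The forecaster judged that the fluorine should matter little. The forecaster expected the twist of the nitrogen substituent and the hindered approach past the isopropyl group to work the other way, and it judged that these effects should nearly cancel. The forecaster reasoned that two species becoming one at the standard state should add a further free energy cost, partly offset by thermal terms.

For the length, the forecaster judged the step exothermic but not strongly so, and it expected an early transition state. The forecaster expected the forming bond to remain long, with the methyl radical only starting to pyramidalise and C3 only slightly puckered.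

Any energy needs a stated setting. Barriers count from the isolated molecules, as gas-phase free energy (298 K, 1 atm, low modes after Grimme). Structures and energies rest on OrbMol v2 (a neural network potential).

What is the balance between the two sides? The calculation arrives at a reaction energy that comes to -0.3 kcal/mol between the separated, relaxed molecules of both sides. How high is the saddle point? This step carries a barrier of 20.9 kcal/mol. The blind guess of 19.0 kcal/mol for the barrier came out 1.9 kcal/mol too low. The path started from a single initial conformer.

How long are the ring bonds at C3 in each picture? The reactant has C8-C3 measuring 1.40 Å at the reactant end of the path and C7-C3 measuring 1.39 Å at the path's start. The saddle point shows a C8-C3 separation of 1.42 Å at the saddle and C7-C3 measuring 1.42 Å in the transition structure. The product has C8-C3 of length 1.51 Å at the path's product end and C7-C3 measuring 1.51 Å at the product end of the path.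

That leaves the new bond. The product contains C3-C5 measuring 1.55 Å at the path's product end. The saddle point has C3-C5 of length 2.17 Å at the saddle point. The guess of 2.29 Å for C3-C5 lay 0.12 Å too long. The potential approximates ωB97M-V/def2-TZVPD. One shift fitted to DFT on related steps raised the energy of the separated reactants by four tenths of a kcal/mol.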